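Bonds to make in `C[C:4]#[N+:5][N-:6]c1ccccc1.CS[C:8]#[C:2]C>>CS[c:8]1[c:4](C)[n:5][n:6](-c2ccccc2)[c:2]1C`: C4-C8 forms and N6-C2 forms, and no bond is drawn as breaking. The step drawn here, read from left to right, is a 1,3-dipolar cycloaddition of a nitrile imine to an alkyne. The nitrile imine `C[C:4]#[N+:5][N-:6]c1ccccc1` has its reacting atoms in a chain: C4 bears a methyl group and is triple-bonded to N5, N5 carries the formal plus charge, and N6 carries the formal minus charge and a phenyl group. The alkyne `CS[C:8]#[C:2]C` has its triple bond between C8 and C2, and its two ends differ: C8 bears a methylthio group, attached through sulfur, while C2 bears a methyl group. The drawing pairs the ends in one specific way. The carbon end of the chain, C4, meets the sulfur-bearing alkyne carbon C8, and the nitrogen end, N6, meets the methyl-bearing alkyne carbon C2. In the product `CS[c:8]1[c:4](C)[n:5][n:6](-c2ccccc2)[c:2]1C` the two new bonds close a five-membered ring of C4, N5, N6, C2 and C8, and both formal charges are gone. C4-N5 and C8-C2, each triple as drawn on the left, are now bonds of that ring. C4 now has C8 as a neighbour beside its methyl group, C8 holds its sulfur group next to C4, and N6 holds its phenyl group next to C2.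

Gas phase, electronic energies, barriers from the separated molecules; the geometries come from B3LYP-D3(BJ)/def2-SVP. 7.9 kcal/mol at M06-2X/def2-TZVP, 5.9 kcal/mol at ωB97M-V/def2-TZVP: this step's barrier moves by -2.0 kcal/mol between the two. For that change the class's median is -1.5 kcal/mol over 112 steps computed alike; eight of ten lie between -2.1 kcal/mol and -1.1 kcal/mol; this step lies inside that span. What carries over to a next step computed alike is the barrier at M06-2X/def2-TZVP plus the class's median, with an allowance of 0.6 kcal/mol, as an estimate of the barrier at ωB97M-V/def2-TZVP: in the class itself that held for eight of ten or more of the steps. Left as it stands, this step's 7.9 kcal/mol at M06-2X/def2-TZVP lies 2.0 kcal/mol from its barrier at ωB97M-V/def2-TZVP; once the median is added the distance is 0.5 kcal/mol (the sum: 6.4 kcal/mol): within the allowance. The 112 steps counted include this step.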